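`CC(=O)c1ccc([C-:8]([CH:5]=[CH2:1])[N+:9](C)=[CH2:2])cc1`

Look at the left-hand structure with me. C8 carries the formal negative charge, and it holds three groups: a phenyl ring with an acetyl group at the para position, a vinyl group made of C5 and C1, and N9. What sits on N9? It carries the formal positive charge, a methyl group and a double bond to the methylene end C2. Here is the step: `CC(=O)c1ccc([C-:8]([CH:5]=[CH2:1])[N+:9](C)=[CH2:2])cc1>>CC(=O)c1ccc([C:8]2=[CH:5][CH2:1][CH2:2][N:9]2C)cc1`.

The step drawn here, read from left to right, is a 1,5-electrocyclisation of a C-vinyl azomethine ylide.

What must change? C2-C1 forms. C8-C5 rises to a double bond, C5-C1 drops to a single bond, and N9-C2 drops to a single bond. The product holds a five-membered ring.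

Two things are open for you now. How high is the barrier to this ring closure? And how does that number move when you change what you mean by a barrier: the kind of energy, the level of theory, the medium?

You need a convention first: unless something else is named, an energy here is an electronic energy at ωB97M-V/def2-TZVP on geometries from B3LYP-D3(BJ)/def2-SVP in the gas phase, and a barrier is counted from the reactant at its lowest located minimum. On that footing, the calculation gives a barrier of 9.3 kcal/mol in electronic energy above the reactant at its lowest located minimum at ωB97M-V/def2-TZVP//B3LYP-D3(BJ)/def2-SVP in the gas phase.

Now walk through the kinds of energy. What is zero-point energy? It is the vibrational energy that a molecule keeps even in its lowest vibrational state. With that term included, you get a barrier of 9.0 kcal/mol in electronic energy with zero-point energy above the reactant at its lowest located minimum at ωB97M-V/def2-TZVP//B3LYP-D3(BJ)/def2-SVP in the gas phase. Next comes a barrier of 8.7 kcal/mol in enthalpy above the reactant at its lowest located minimum at ωB97M-V/def2-TZVP//B3LYP-D3(BJ)/def2-SVP in the gas phase. And free energy? The harmonic treatment yields a barrier of 9.1 kcal/mol in free energy (harmonic, 1 atm) above the reactant at its lowest located minimum at ωB97M-V/def2-TZVP//B3LYP-D3(BJ)/def2-SVP in the gas phase. Treat the low modes differently and you reach a barrier of 9.3 kcal/mol in free energy (low modes after Grimme, 1 atm) above the reactant at its lowest located minimum at ωB97M-V/def2-TZVP//B3LYP-D3(BJ)/def2-SVP in the gas phase. Then change the standard state, and the harmonic treatment gives a barrier of 9.1 kcal/mol in free energy (harmonic, 1 M) above the reactant at its lowest located minimum at ωB97M-V/def2-TZVP//B3LYP-D3(BJ)/def2-SVP in the gas phase. The low-mode treatment at that standard state gives a barrier of 9.3 kcal/mol in free energy (low modes after Grimme, 1 M) above the reactant at its lowest located minimum at ωB97M-V/def2-TZVP//B3LYP-D3(BJ)/def2-SVP in the gas phase.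

Now keep the structures and swap the level. Set side by side, the barrier in electronic energy above the reactant at its lowest located minimum in the gas phase, always with the saddle point and the minima on both sides as optimised at B3LYP-D3(BJ)/def2-SVP, comes to 11.2 kcal/mol at B3LYP-D3(BJ)/def2-SVP, 11.1 kcal/mol at B3LYP/6-31G(d), 11.3 kcal/mol at M06-2X/6-311+G(d,p), 10.4 kcal/mol at PBE0-D3(BJ)/def2-TZVP and 9.3 kcal/mol at ωB97M-V/def2-TZVP. Take the shifts one at a time. To begin with, in electronic energy in the gas phase, the change from B3LYP-D3(BJ)/def2-SVP to B3LYP/6-31G(d)//B3LYP-D3(BJ)/def2-SVP moves the barrier, counted from the reactant at its lowest located minimum, by 0.1 kcal/mol, which counts as about the same. Next, in electronic energy in the gas phase, the change from B3LYP-D3(BJ)/def2-SVP to M06-2X/6-311+G(d,p)//B3LYP-D3(BJ)/def2-SVP moves the barrier, counted from the reactant at its lowest located minimum, by 0.1 kcal/mol, which counts as about the same. The third comparison is this: in electronic energy in the gas phase, the change from B3LYP-D3(BJ)/def2-SVP to PBE0-D3(BJ)/def2-TZVP//B3LYP-D3(BJ)/def2-SVP moves the barrier, counted from the reactant at its lowest located minimum, by 0.8 kcal/mol, which counts as about the same.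

What happens when a continuum surrounds the molecule? Going from the gas phase to a conductor-like polarizable continuum model of acetonitrile at B3LYP-D3(BJ)/def2-SVP, in electronic energy, moves the barrier, counted from the reactant at its lowest located minimum, by 0.3 kcal/mol, which counts as about the same. With the second model of that solvent, going from the gas phase to the SMD (solvation model based on density) continuum model of acetonitrile at B3LYP-D3(BJ)/def2-SVP, in electronic energy, moves the barrier, counted from the reactant at its lowest located minimum, by 0.2 kcal/mol, which counts as about the same. Turn to the other solvent, and going from the gas phase to a conductor-like polarizable continuum model of toluene at B3LYP-D3(BJ)/def2-SVP, in electronic energy, moves the barrier, counted from the reactant at its lowest located minimum, by 0.1 kcal/mol, which counts as about the same. Its second model completes the set: going from the gas phase to the SMD (solvation model based on density) continuum model of toluene at B3LYP-D3(BJ)/def2-SVP, in electronic energy, moves the barrier, counted from the reactant at its lowest located minimum, by 0.2 kcal/mol, which counts as about the same.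

Where does the step lead? The step shows a -40.1 kcal/mol reaction energy in electronic energy between the minima at the two ends of the path at B3LYP-D3(BJ)/def2-SVP in the gas phase. It also shows a -48.1 kcal/mol reaction energy in electronic energy between the minima at the two ends of the path at ωB97M-V/def2-TZVP//B3LYP-D3(BJ)/def2-SVP in the gas phase.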